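Here is what the forecaster saw: `c1(C(=O)O)sc(SC(C)C)c(C#N)c1O[c:4]1ccc[cH:5][cH:1]1.[CH3:9]>>S(c1sc(C(=O)O)c(c1C#N)O[C:4]1[C@@H:1]([CH:5]C=CC=1)[CH3:9])C(C)C`. The forecaster reasoned that the methyl radical would attack C1 and that the ring would pay for it.

As drawn, the step is an addition of a small carbon radical to a carbon of a six-membered aromatic ring.

I read the drawing myself. C4 carries the oxygen that links the phenyl ring to the thiophene. C1 sits next to C4, and C5 sits next to C1. The new bond is C1-C9. In the product as drawn, C1 carries the methyl group and C5 carries the unpaired electron. Both C1-C5 and C4-C1 drop to single bonds there.

I stay with the forecast now. The forecaster expected a real barrier, because the ring would give up its aromatic character. It judged the methyl radical to be fairly unselective and nearly neutral. The aryloxy group should have only a small effect. Spin reaching C4 should let the oxygen lone pair help slightly. The forecaster argued that the electron-poor thiophene would weaken that help. The barrier should then lie close to that of benzene, perhaps slightly lower. The forecaster assumed that the step would release energy, with a carbon-carbon sigma bond gained for a pi bond and the ring's stabilisation. The forming bond should therefore be long at the transition state.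

Now I turn to the numbers. The zero is the isolated molecules, in gas-phase electronic energy. Behind both geometries and energies stands OrbMol v2, a neural network potential.

How high is the barrier? The computation gives a 7.8 kcal/mol barrier. The blind forecast of 8.5 kcal/mol for the barrier lies 0.7 kcal/mol over the calculated value. The whole step comes to a -17.4 kcal/mol reaction energy between the separated, relaxed molecules of both sides. The path started from one starting conformer.

Now the geometry, one picture at a time. The ring bonds come as a pair. I read a C1-C5 distance of 1.39 Å at the reactant end and a C4-C1 distance of 1.38 Å at the path's reactant end. Next stand a C1-C5 distance of 1.41 Å at the saddle point and a C4-C1 distance of 1.41 Å in the transition state. The third picture has C1-C5 of length 1.50 Å at the path's end and a C4-C1 distance of 1.50 Å in the path's last minimum.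

One bond remains, the new one. The product has a C1-C9 length of 1.54 Å at the end of the path. Against that stands a C1-C9 distance of 2.19 Å at the saddle point. The guess of 2.30 Å for C1-C9 is 0.11 Å longer than the calculated value. The potential approximates ωB97M-V in def2-TZVPD. A shift fitted to DFT on like steps raised the energy of the separated reactants by four tenths of a kcal/mol.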